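Start with what is drawn. One partner, `[CH:6]#[N+:3][CH2-:4]`, is a three-atom chain: a methylene end C4 with a formal negative charge, a positively charged N3 in the middle, and C6 with a single hydrogen at the other end. The other partner, `[CH2:2]=[CH:5]C(=O)C1CC1`, is a vinyl ketone. Its terminal alkene carbon is C2, and C5 next to it bears the carbonyl group, which in turn bears a cyclopropyl ring. In the same step C6-C2 forms and C4-C5 forms, which gives `O=C(C1CC1)[C@H:5]1[CH2:2][CH:6]=[N:3][CH2:4]1`. The product is a five-membered cyclic imine with the cyclopropyl ketone hanging from C5. In the transition state, the ketone's carbonyl group is s-cis to the reacting C2-C5 double bond.

From the structures alone, the forecaster reasoned that the charged chain is a very reactive partner and that its own barrier toward such an alkene would be small. It reasoned that the ketone should speed the addition further. Against this, the forecaster argued that C4 would be the more nucleophilic end (probably a mistake, since in a chain of this kind that is usually C6) and C2 the more electrophilic carbon, so that on this premise pairing C4 with C5 should cost some electronic matching. The cyclopropyl group was expected to be mainly a spectator. The forecaster concluded that the climb would be low but present. For the reaction energy, the forecaster reasoned that two new single bonds would replace two pi bonds and that a charge-separated chain would become a neutral imine, so a strongly downhill step was expected.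

A word on bookkeeping comes next: unless something else is named, an energy here is an electronic energy at ωB97M-V/def2-TZVP on geometries from B3LYP-D3(BJ)/def2-SVP in the gas phase, and a barrier is counted from the separated molecules. On that footing the calculation finds a barrier in electronic energy above the separated molecules at ωB97M-V/def2-TZVP//B3LYP-D3(BJ)/def2-SVP in the gas phase that comes to -1.1 kcal/mol. As for the height of the saddle point, the blind forecast of 7.0 kcal/mol for the barrier in electronic energy above the separated molecules at ωB97M-V/def2-TZVP//B3LYP-D3(BJ)/def2-SVP in the gas phase lies 8.1 kcal/mol over the calculated value. The ring closure comes with a -77.1 kcal/mol reaction energy in electronic energy between the separate, relaxed molecules of the two sides at ωB97M-V/def2-TZVP//B3LYP-D3(BJ)/def2-SVP in the gas phase. The blind forecast of -63.0 kcal/mol for the reaction energy in electronic energy between the separate, relaxed molecules of the two sides at ωB97M-V/def2-TZVP//B3LYP-D3(BJ)/def2-SVP in the gas phase lies 14.1 kcal/mol over the calculated value.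

Now change the kind of energy and keep the zero. With vibrations at their ground level counted in, the same saddle point shows a barrier in electronic energy with zero-point energy above the separated molecules at ωB97M-V/def2-TZVP//B3LYP-D3(BJ)/def2-SVP in the gas phase that comes to 0.4 kcal/mol. The enthalpy of activation is the heat content of the transition state minus that of the starting materials, thermal terms included. Here it appears as a barrier in enthalpy above the separated molecules at ωB97M-V/def2-TZVP//B3LYP-D3(BJ)/def2-SVP in the gas phase that comes to -0.2 kcal/mol. The free energy is a different number again, namely a barrier in free energy (low modes after Grimme, 1 atm) above the separated molecules at ωB97M-V/def2-TZVP//B3LYP-D3(BJ)/def2-SVP in the gas phase that comes to 12.6 kcal/mol. At the other standard state one reads a barrier in free energy (low modes after Grimme, 1 M) above the separated molecules at ωB97M-V/def2-TZVP//B3LYP-D3(BJ)/def2-SVP in the gas phase that comes to 10.7 kcal/mol.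

Last, the starting point of the count. The two partners form a complex on their way in, and from there the computed climb is a barrier in electronic energy above the complex of the two partners at ωB97M-V/def2-TZVP//B3LYP-D3(BJ)/def2-SVP in the gas phase that comes to 3.2 kcal/mol.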